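`COC/[CH:9]=[CH:5]/[CH2:1][S@@:3](C)=[O:2]`

I need C9-O2 to form and C1-S3 to break in `COC/[CH:9]=[CH:5]/[CH2:1][S@@:3](C)=[O:2]>>COC[C@H:9]([CH:5]=[CH2:1])[O:2][S:3]C`. C5-C1 rises to a double bond. C9-C5 drops to a single bond. S3-O2 drops to a single bond. The step drawn here, read from left to right, is a [2,3]-sigmatropic rearrangement of an allylic sulfoxide or selenoxide (the Mislow-Evans type). The reacting atoms C9, C5, C1, S3 and O2 form a ring of five atoms at the transition state. That much I can read off the drawing.

Now I ask what the drawing cannot tell me. How high is this saddle point? Is that height one number, or does it shift with the kind of energy I quote? From which minimum do I count it? And where does the step end relative to its start?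

I fix my terms. Unless something else is named, an energy here is an electronic energy at ωB97M-V/def2-TZVP on geometries from B3LYP-D3(BJ)/def2-SVP in the gas phase and a barrier is counted from the reactant at its lowest located minimum. I start with the bare electronic energy, and the saddle point stands at a 25.4 kcal/mol barrier in electronic energy above the reactant at its lowest located minimum at ωB97M-V/def2-TZVP//B3LYP-D3(BJ)/def2-SVP in the gas phase.

I move on to zero-point energy. With it, I land on a 24.5 kcal/mol barrier in electronic energy with zero-point energy above the reactant at its lowest located minimum at ωB97M-V/def2-TZVP//B3LYP-D3(BJ)/def2-SVP in the gas phase. Going from electronic energy to electronic energy with zero-point energy at B3LYP-D3(BJ)/def2-SVP in the gas phase moves the barrier, counted from the reactant at its lowest located minimum, by 0.9 kcal/mol: the two values count as about the same.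

Enthalpy is my next stop. I write down a 24.2 kcal/mol barrier in enthalpy above the reactant at its lowest located minimum at ωB97M-V/def2-TZVP//B3LYP-D3(BJ)/def2-SVP in the gas phase. Going from electronic energy to enthalpy at B3LYP-D3(BJ)/def2-SVP in the gas phase lowers the barrier, counted from the reactant at its lowest located minimum, by 1.2 kcal/mol.

Now free energy. This quantity is the thermal cost of carrying the reactant up to the saddle point, and it is what enters the rate constant. I take that quantity next and get a 25.3 kcal/mol barrier in free energy (harmonic, 1 atm) above the reactant at its lowest located minimum at ωB97M-V/def2-TZVP//B3LYP-D3(BJ)/def2-SVP in the gas phase. Going from electronic energy to free energy (harmonic, 1 atm) at B3LYP-D3(BJ)/def2-SVP in the gas phase moves the barrier, counted from the reactant at its lowest located minimum, by 0.1 kcal/mol: the two values count as about the same.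

The low modes are the next thing I treat. Handled after Grimme, they give a 24.9 kcal/mol barrier in free energy (low modes after Grimme, 1 atm) above the reactant at its lowest located minimum at ωB97M-V/def2-TZVP//B3LYP-D3(BJ)/def2-SVP in the gas phase.

Then comes the standard state. I switch it and go back to harmonic modes, which gives a 25.3 kcal/mol barrier in free energy (harmonic, 1 M) above the reactant at its lowest located minimum at ωB97M-V/def2-TZVP//B3LYP-D3(BJ)/def2-SVP in the gas phase. In that same standard state, with the low modes after Grimme, I write a 24.9 kcal/mol barrier in free energy (low modes after Grimme, 1 M) above the reactant at its lowest located minimum at ωB97M-V/def2-TZVP//B3LYP-D3(BJ)/def2-SVP in the gas phase.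

Now the zero of the count. The minimum at the reactant end of the path is a starting point of its own. From it I read a 25.0 kcal/mol barrier in electronic energy above the minimum at the reactant end of the path at ωB97M-V/def2-TZVP//B3LYP-D3(BJ)/def2-SVP in the gas phase.

Where does the step lead? The path ends with a reaction energy of -9.3 kcal/mol in electronic energy between the minima at the two ends of the path at B3LYP-D3(BJ)/def2-SVP in the gas phase. The step has a reaction energy of 1.4 kcal/mol in electronic energy between the minima at the two ends of the path at ωB97M-V/def2-TZVP//B3LYP-D3(BJ)/def2-SVP in the gas phase.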